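In `ClC=[C:2]=[O:6].O=[C:7]=[CH:8]Br>>O=[C:7]1[O:6]/[C:2](=C/Cl)[C@@H:8]1Br`, two new bonds have to be made: C8-C2 forms, and C7-O6 forms. Nothing has to be broken outright: C8-C7 drops to a single bond, and C2-O6 drops to a single bond. The two partners are ketenes, chloroketene `[O:6]=[C:2]=CCl` and bromoketene `O=[C:7]=[CH:8]Br`. Each has a central carbon with two cumulated double bonds, one to oxygen and one to a carbon that bears a halogen and a hydrogen. In chloroketene the central carbon is C2 and its oxygen is O6, while the carbon bearing chlorine has no label. In bromoketene the central carbon is C7, and C8 is the carbon bearing bromine. The partners do not use the same kind of double bond: chloroketene takes part through its carbon-oxygen bond, bromoketene through its carbon-carbon bond. The valences can be followed atom by atom. C2 trades one bond to O6 for a bond to C8, and C7 trades one bond to C8 for a bond to O6. O6 ends with two single bonds, one to C2 and one to C7, and C8 ends singly bonded to both central carbons. The remaining double bonds stay in place: C7 keeps its own oxygen as a carbonyl group, and C2 keeps its double bond to the chlorine-bearing carbon. In the product `O=[C:7]1[O:6]/[C:2](=C/Cl)[C@@H:8]1Br` the path runs from C7 to O6, on to C2, on to C8 and back to C7, a ring of four atoms. That ring is a lactone with an exocyclic double bond at C2, and C8 bears bromine and hydrogen. The drawing fixes the configuration at C8 and the geometry of the exocyclic double bond. How high is the barrier to this reorganisation?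

Energies are electronic, at B3LYP-D3(BJ)/def2-SVP; the barrier is counted from the complex of the two partners; each number in a solvent rests on single points at the gas-phase geometries and is set against the gas phase; 0.5 kcal/mol or less counts as about the same. The calculation gives this step a barrier of 19.0 kcal/mol in the gas phase. In acetonitrile the conductor-like model lowers the barrier by 2.6 kcal/mol and SMD lowers it by 2.8 kcal/mol. In toluene the conductor-like model lowers the barrier by 1.4 kcal/mol and SMD lowers it by 1.6 kcal/mol. In the conductor-like model the barrier comes out 1.2 kcal/mol lower in acetonitrile than in toluene. By charge is meant the IAO charge. The labelled atoms as drawn are C2 and O6 of chloroketene and C7 and C8 of bromoketene, and at them C8-C2 forms, C7-O6 forms, C8-C7 drops to a single bond and C2-O6 drops to a single bond. At the transition state the labelled atoms bear about as much charge, signs aside, as at the reactant end of the path. Of every 100 steps computed alike whose labelled atoms bear about as much charge, signs aside, at the transition state, acetonitrile in the conductor-like model lowers the barrier in 51, leaves it about the same in 33 and raises it in 16: this step is one of the 51 with the lower barrier; in SMD acetonitrile lowers this step's barrier.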